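The problem concerns the rearrangement `C[O:2]/[CH:6]=N\C[CH:3]=[O:5]>>C[O:2][CH:3]1CN=[CH:6][O:5]1`, in which an open chain becomes a five-membered ring. On the convention of the answer: energies are given in electronic energy at B3LYP-D3/TZVP in the gas phase, unless something else is named, and a barrier is counted from the reactant as the data set optimised it on its own. The RGD1 data set gives the energies, at B3LYP-D3/TZVP; ours, on the set's geometries, are the bond orders and charges, at B3LYP-D3(BJ)/def2-SVP; the set assigned the saddle point to this reaction with a trained classifier, and it reports no path followed from it at a DFT level. How high is the barrier, and what are the lengths of C3-O2, C6-O5 and C6-O2 at the transition state?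

The solution begins with the drawn structures. In the reactant `C[O:2]/[CH:6]=N\C[CH:3]=[O:5]` the methoxy oxygen O2 is bonded to C6, the carbon that is doubly bonded to nitrogen. A methylene group links that nitrogen to the aldehyde carbon C3, which bears the carbonyl oxygen O5. In the product `C[O:2][CH:3]1CN=[CH:6][O:5]1` the methoxy group stands on C3, and O5 is bonded to both C3 and C6 inside the ring. Three bonds are therefore made or unmade: C3-O2 forms, C6-O5 forms, and C6-O2 breaks. The carbonyl bond C3-O5 drops to a single bond. The four reacting atoms O2, C3, O5 and C6 make up a ring of four at the saddle point, which shares C3, O5 and C6 with the closing ring of five.

The first question is the height of the barrier. The forecaster reasoned that a four-centre exchange of this kind should be geometrically awkward. It thought that O2 would have to be partly detached from C6 while only partly attached to C3. The forecaster argued that the nitrogen lone pair should make the loss of the methoxy oxygen from C6 cheap in charge terms, and that the aldehyde carbon should accept the incoming oxygen readily. The forecaster concluded that these two features would keep the barrier from becoming enormous. For this step the calculation gives a 67.1 kcal/mol barrier in electronic energy at B3LYP-D3/TZVP in the gas phase (above the reactant as the data set optimised it on its own). On the barrier: the blind forecast of 42.0 kcal/mol for the barrier in electronic energy at B3LYP-D3/TZVP in the gas phase (above the reactant as the data set optimised it on its own) was 25.1 kcal/mol too low. The energy balance of the two sides comes out as a reaction energy of -7.5 kcal/mol in electronic energy at B3LYP-D3/TZVP in the gas phase (between the molecules of the two sides, each as the data set optimised it on its own). The back reaction has a reverse barrier of 74.6 kcal/mol in electronic energy at B3LYP-D3/TZVP in the gas phase (above the product as the data set optimised it on its own).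

The second question is the geometry at the saddle point. The forecaster expected the breaking bond from C6 to the methoxy oxygen to be clearly stretched. It reasoned that the carbonyl oxygen would be only partly bonded to C6 while C3 was receiving O2, so that the new bond to C6 should still be long. The calculation places C3-O2 at 1.63 Å and C6-O5 at 2.32 Å and C6-O2 at 2.03 Å at the transition state. On the breaking bond: the forecast of 1.95 Å for C6-O2 was 0.08 Å too short, which counts as a hit. On the ring-closing bond: the forecast of 1.90 Å for C6-O5 was 0.42 Å too short.

The third question is how the change is shared among the bonds. On the meaning of the quantities used: the charges are IAO charges and the bond orders are of Wiberg's kind, in the IAO basis, at B3LYP-D3(BJ)/def2-SVP on the data set's geometries. For the two bonds that form, the bond order of C3-O2 at the transition state, 0.62, is larger than that of C6-O5, 0.22. The breaking bond shows a C6-O2 bond order of 0.33 at the transition state, and the carbonyl bond shows a C3-O5 bond order of 1.42. Expressed as shares of each bond's change, C3-O2 has made 61% of its change in bond order, and C6-O5 has made 20% of its change in bond order. For the bond that breaks, C6-O2 has made 69% of its change in bond order. On the two bonds at C6: at the transition state, C6-O5 is less advanced than C6-O2. The spread among the bonds is summarised by a synchronicity of 0.70 at the transition state.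

In short: a barrier of 67.1 kcal/mol in electronic energy at B3LYP-D3/TZVP in the gas phase (above the reactant as the data set optimised it on its own); C3-O2 at 1.63 Å and C6-O5 at 2.32 Å and C6-O2 at 2.03 Å at the transition state.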